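Student: How high is the barrier when dihydrogen adds across this molecule, and how does the number depend on the level of theory that is quoted?

Tutor: Begin with the bonds. In `C[C:3](=[O:1])[C:8](C)=[C:6](N)N.[H][H]>>C/[C:3]([OH:1])=[C:8](\C)[CH:6](N)N` the bond Ha-Hb breaks, while C6-Hb forms and O1-Ha forms. The two hydrogen atoms end up on the two ends of a chain of four atoms: O1, C3, C8 and C6. C6 carries the two amino groups, and C3 and C8 each carry a methyl group. Along that chain the drawn bonds have to shift. C3-O1 drops to a single bond, C3-C8 rises to a double bond, and C6-C8 drops to a single bond. The reactant `CC(=O)C(C)=C(N)N` thus turns into the product `C/C(O)=C(\C)C(N)N`. Count the reacting atoms at the saddle point, four from the chain and two from dihydrogen, and you have a ring of six atoms.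

Now to the energies, and to a convention that we need beforehand: energies are given in electronic energy at B3LYP-D3(BJ)/def2-SVP in the gas phase, unless something else is named, and a barrier is counted from the separated molecules. The saddle point and the minima on both sides were optimised at B3LYP-D3(BJ)/def2-SVP; every other level is a single point on those geometries. How high is the climb at the geometry's own level? The calculation gives a 38.1 kcal/mol barrier in electronic energy above the separated molecules at B3LYP-D3(BJ)/def2-SVP in the gas phase.

What does the same functional give once its dispersion term is left out? The calculation gives a 41.1 kcal/mol barrier in electronic energy above the separated molecules at B3LYP/def2-SVP//B3LYP-D3(BJ)/def2-SVP in the gas phase. For the difference between these two values, at B3LYP-D3(BJ)/def2-SVP, in electronic energy, the D3(BJ) dispersion term lowers the barrier, counted from the separated molecules, by 3.1 kcal/mol.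

And what happens with another functional and another basis set? There the calculation gives a 42.0 kcal/mol barrier in electronic energy above the separated molecules at M06-2X/def2-TZVP//B3LYP-D3(BJ)/def2-SVP in the gas phase. Against the geometry's own level, going from B3LYP-D3(BJ)/def2-SVP to M06-2X/def2-TZVP//B3LYP-D3(BJ)/def2-SVP, in electronic energy in the gas phase, raises the barrier, counted from the separated molecules, by 3.9 kcal/mol.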